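`C[C:3](N)=[O:5].C[CH:8](C)[CH:7]=O`

On C3 sit a methyl group, an amino group and the doubly bonded O5. C7 bears a hydrogen and its own doubly bonded oxygen, and its neighbour C8 bears a hydrogen and two methyl groups. The reaction as drawn is `C[C:3](N)=[O:5].C[CH:8](C)[CH:7]=O>>C[C:3](N)([O:5][CH:7]=O)[CH:8](C)C`. This step is classed by the bonds that change in it: a carbon-carbon bond forms, a carbon-oxygen bond forms, a carbon-carbon bond breaks and a carbon-oxygen double bond becomes a single bond; the other members are steps that start from two molecules, taken from a public data set and computed anew, that share this pattern. In the steps of one class the same bonds change and the same ones share an atom; the members have at most 10 non-hydrogen atoms.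

What are the two molecules? The one with C3 is acetamide, an amide with two hydrogens on its nitrogen. The one with C7 and C8 is isobutyraldehyde, an aldehyde whose carbonyl carbon is C7 and whose branching carbon is C8.

Which bonds change between these atoms? C8-C7 breaks, and C8 with its hydrogen and two methyl groups moves over to C3, where the new bond C8-C3 forms. The new bond C7-O5 forms in the same step, and C3-O5 drops to a single bond. At the saddle point C3, O5, C7 and C8 form a ring of four atoms.

What is new in the product? C3 now bears the methyl group, the amino group, O5 and C8, four single bonds in all; O5 now links C3 to C7, whose hydrogen and doubly bonded oxygen make a formate group.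

Both barriers are electronic energies in the gas phase, counted from the separated molecules, on geometries from B3LYP-D3(BJ)/def2-SVP. Between B3LYP/def2-SVP and B3LYP-D3(BJ)/def2-SVP this step's barrier moves by -8.2 kcal/mol: from 73.1 kcal/mol to 64.9 kcal/mol. The 73 steps of its class computed alike show -5.4 kcal/mol in the median for that change, eight of ten between -7.3 kcal/mol and -4.3 kcal/mol: this step lies under the lower end of that span. The barrier at B3LYP-D3(BJ)/def2-SVP of a next step computed alike is estimated by its barrier at B3LYP/def2-SVP with the class's median added, give or take 1.9 kcal/mol: in the class itself that held for eight of ten or more of the steps. Left as it stands, this step's 73.1 kcal/mol at B3LYP/def2-SVP lies 8.2 kcal/mol from its barrier at B3LYP-D3(BJ)/def2-SVP; adding the median gives 67.7 kcal/mol and leaves 2.8 kcal/mol: outside the allowance. This step belongs to the 73 steps counted.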